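`C[C:6]1=[CH:2][CH:1]=[CH:4]C1.FC(F)(F)[CH:5]=[O:3]`

Let us draw the ring in which the bonds change: C4, C1, C2, C6, O3, C5 and back to C4, a ring of six reacting atoms at the saddle point, and the shape there is exo. Four of these atoms come from the diene `C[C:6]1=[CH:2][CH:1]=[CH:4]C1`, where C6 carries the methyl group and C4 is the other end of the conjugated carbon chain. The remaining two, C5 and O3, are the carbonyl group of the aldehyde `FC(F)(F)[CH:5]=[O:3]`, and C5 carries the trifluoromethyl group.

Now we read the changes off the drawing. C4-C5 forms and C6-O3 forms, so the aldehyde carbon goes to the unsubstituted end of the diene and the oxygen to the methyl-bearing end. C4-C1 drops to a single bond, and C2-C6 drops to a single bond. C1-C2 rises to a double bond. C5-O3 drops to a single bond. What comes out is the bicyclic ether `C[C@]12C=C[C@H](C1)[C@H](C(F)(F)F)O2`.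

The saddle point and the minima on both sides of it were optimised at B3LYP-D3(BJ)/def2-SVP; each further level we write on the board is a single point on those geometries. Here we need energies, and our convention for them is this: unless something else is named, an energy here is an electronic energy at B3LYP-D3(BJ)/def2-SVP in the gas phase, and a barrier is counted from the separated molecules.

How high is the barrier at the geometry's own level, and how much energy is released? The calculation finds a barrier in electronic energy above the separated molecules at B3LYP-D3(BJ)/def2-SVP in the gas phase that comes to 4.1 kcal/mol. For the whole step we write a reaction energy in electronic energy between the separate, relaxed molecules of the two sides at B3LYP-D3(BJ)/def2-SVP in the gas phase that comes to -20.9 kcal/mol.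

What does each of the other levels make of the same step? We begin with the level that carries the same functional name, which yields a barrier in electronic energy above the separated molecules at B3LYP/6-31G(d)//B3LYP-D3(BJ)/def2-SVP in the gas phase that comes to 10.5 kcal/mol. As a shift, going from B3LYP-D3(BJ)/def2-SVP to B3LYP/6-31G(d)//B3LYP-D3(BJ)/def2-SVP, in electronic energy in the gas phase, raises the barrier, counted from the separated molecules, by 6.4 kcal/mol. Beside it stands a reaction energy in electronic energy between the separate, relaxed molecules of the two sides at B3LYP/6-31G(d)//B3LYP-D3(BJ)/def2-SVP in the gas phase that comes to -14.6 kcal/mol.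

Next on the board comes a barrier in electronic energy above the separated molecules at ωB97X-D/def2-SVP//B3LYP-D3(BJ)/def2-SVP in the gas phase that comes to 7.0 kcal/mol. Here going from B3LYP-D3(BJ)/def2-SVP to ωB97X-D/def2-SVP//B3LYP-D3(BJ)/def2-SVP, in electronic energy in the gas phase, raises the barrier, counted from the separated molecules, by 2.9 kcal/mol. The energy of the step is a reaction energy in electronic energy between the separate, relaxed molecules of the two sides at ωB97X-D/def2-SVP//B3LYP-D3(BJ)/def2-SVP in the gas phase that comes to -25.7 kcal/mol.

One level remains, and it has a barrier in electronic energy above the separated molecules at M06-2X/def2-TZVP//B3LYP-D3(BJ)/def2-SVP in the gas phase that comes to 9.4 kcal/mol. Its entry for the step is a reaction energy in electronic energy between the separate, relaxed molecules of the two sides at M06-2X/def2-TZVP//B3LYP-D3(BJ)/def2-SVP in the gas phase that comes to -22.2 kcal/mol. Against our starting number, going from B3LYP-D3(BJ)/def2-SVP to M06-2X/def2-TZVP//B3LYP-D3(BJ)/def2-SVP, in electronic energy in the gas phase, raises the barrier, counted from the separated molecules, by 5.3 kcal/mol.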